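Two bonds must form and two must break in `CC[S@@:2](=O)C1CC1.C[C:4](=[O:1])[O:5][OH:6]>>CC[S@@:2](=O)(C1CC1)=[O:6].C[C:4]([OH:1])=[O:5]`: S2-O6 and H6-O1 are made, O6-H6 and O6-O5 are lost. As drawn, from left to right, this step is an oxidation of a sulfoxide to a sulfone by a peracid. The barrier is computed for the neutral sulfoxide and the neutral peracid in the gas phase, so it gives no rate, and this step alone does not show how a sulfoxide compares with its sulfide. Partner A is `CC[S@@:2](=O)C1CC1`, which bears S2, and partner B is `C[C:4](=[O:1])[O:5][OH:6]`, which bears O1, C4, O5, O6 and H6.

In partner A, S2 carries an ethyl group, a cyclopropyl group and one oxygen, and all three stay on it in the product as drawn. In partner B, O6 is the outer oxygen of the peroxide link, bonded to O5 and H6, and O5 is bonded to C4. C4 also bears a methyl group and O1 as a double-bonded oxygen. O1 is thus the atom that receives H6, and it stands two bonds from O5 through C4. On the product side O1 carries the former H6 and O5 is the double-bonded oxygen, so C4-O1 drops to a single bond and O5-C4 rises to a double bond.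

Three questions arise from this drawing. Does O6 reach S2 with its bond to O5 intact, or with that bond already stretched? Does H6 move to O1 in the same motion as the oxygen transfer, or in a separate stage? And which partner supplies the electrons for the new S2-O6 bond?

The path has a single stage. The saddle point shows lengths of 2.19 Å for S2-O6 and 1.70 Å for H6-O1 and 1.00 Å for O6-H6 and 1.77 Å for O6-O5 at the transition state. The peroxide link starts from an O6-O5 distance of 1.43 Å at the reactant end of the path. For the hydrogen, O6-H6 at the transition state, 1.00 Å, is shorter than H6-O1, 1.70 Å, and the reactant end has an O6-H6 distance of 0.99 Å at the reactant end of the path.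

In what comes next, by bond order is meant the Wiberg bond order in the IAO basis, by charge the IAO charge, at B3LYP-D3(BJ)/def2-SVP. How far has each bond come at the saddle point? O6-O5 has covered 43% of the way to its product bond order at the transition state, and S2-O6 has covered 26% of the way to its product bond order. Along the reaction coordinate, along the path S2-O6 lags behind O6-O5, and along the path O6-H6 lags behind S2-O6. Along the path H6-O1 and O6-H6 change together. The four forming and breaking bonds have made 21% of their change in bond order on average at the transition state, and the saddle point is early. What has happened at C4 by this point? The structure has a C4-O1 bond order of 1.62 at the transition state and an O5-C4 bond order of 1.28.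

Now the electrons: partner A has given up 0.38 e of charge at the transition state, and partner B has taken up 0.38 e of charge at the transition state. Among the frontier orbitals, the gap from the HOMO of partner B to the LUMO of partner A at B3LYP-D3(BJ)/def2-SVP, 8.6 eV, is larger than the gap from the HOMO of partner A to the LUMO of partner B at B3LYP-D3(BJ)/def2-SVP, 5.6 eV.

Energies come next. The setting, unless another is named: electronic energy, ωB97M-V/def2-TZVP//B3LYP-D3(BJ)/def2-SVP, the gas phase; a barrier is measured from the complex of the two partners. What does it cost to bend each partner into shape? The electronic distortion energy of partner A at B3LYP-D3(BJ)/def2-SVP in the gas phase, 6.0 kcal/mol, is smaller than that of partner B, 20.5 kcal/mol. The calculation also finds an electronic interaction energy of -20.3 kcal/mol between the two distorted partners at the transition state at B3LYP-D3(BJ)/def2-SVP in the gas phase.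

How high is the climb from the complex? It comes out as a barrier of 20.9 kcal/mol at ωB97M-V/def2-TZVP//B3LYP-D3(BJ)/def2-SVP in the gas phase, in electronic energy, above the complex of the two partners. And where does the step end? The path closes with a reaction energy of -78.8 kcal/mol at ωB97M-V/def2-TZVP//B3LYP-D3(BJ)/def2-SVP in the gas phase, in electronic energy, between the minima at the two ends of the path.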